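We stand at the reactant end of the path, with the two molecules on the board as drawn. The reaction we are following is `CC/[CH:2]=[N+:8](/C)[O-:6].C/[CH:5]=[N:9]/C>>CC[C@@H:2]1[N:8](C)[O:6][C@@H:5](C)[N:9]1C`. As drawn, from left to right, this step is a 1,3-dipolar cycloaddition of a nitrone to an imine.

Let us read the left-hand molecule atom by atom. C2 carries an ethyl group and one hydrogen, and a double bond joins it to N8. N8 bears a methyl group and the formal positive charge, and its third neighbour, O6, bears the formal negative charge. We take C2, N8 and O6 as the dipole of this step, with N8 as its middle atom.

The partner imine is quickly drawn. C5 carries a methyl group and one hydrogen, a double bond joins it to N9, and N9 carries a methyl group.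

Now we look across the arrow. Two bonds form: C2-N9 and O6-C5. C2-N8 drops to a single bond, and N9-C5 drops to a single bond. The formal charges on N8 and O6 are gone from the drawing on the right. The new ring runs through C2, N8, O6, C5 and N9 and back to C2, and we count five atoms in it. The transition state in the calculation is endo: the methyl group on C5 points to the side of N8.

We fix our terms on the corner of the board. By bond order is meant the Wiberg bond order in the IAO basis. The level is B3LYP-D3(BJ)/def2-SVP in the gas phase, the energies are given in electronic energy and a barrier is counted from the complex of the two partners, unless something else is named.

The pairs of atoms to watch are C2 with N9 and O6 with C5. 4% into the stretch of the path in which the bonds change, the electronic energy at B3LYP-D3(BJ)/def2-SVP in the gas phase stands at 10.6 kcal/mol above the complex of the two partners; C2-N9 is 2.70 Å long (bond order 0.04), O6-C5 is 2.47 Å long (0.07).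

Where on the way does the transition state lie? 55% of the stretch of the path in which the bonds change lies before the transition state.

How high does it stand? For this saddle point we have a barrier of 25.8 kcal/mol at B3LYP-D3(BJ)/def2-SVP in the gas phase, in electronic energy, above the complex of the two partners, with a barrier of 27.2 kcal/mol at ωB97M-V/def2-TZVP//B3LYP-D3(BJ)/def2-SVP in the gas phase, in electronic energy, above the complex of the two partners beside it.

How far have the bond changes come there? Judged by how far the bond changes have come at the transition state, 44% on average (under 40% early, over 60% late), the transition state is central; the per cent of the stretch says where it lies on the way, which is another measure. The path has a single stage.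

Past the saddle point, we return to the same two pairs, C2 with N9 and O6 with C5. 98% into the stretch of the path in which the bonds change, the electronic energy at B3LYP-D3(BJ)/def2-SVP in the gas phase stands at 2.7 kcal/mol below the complex of the two partners; C2-N9 is 1.61 Å long (bond order 0.89), O6-C5 is 1.50 Å long (0.89).

The path goes on beyond the point at 98% of that stretch: the energy there is still 9.2 kcal/mol above the minimum at the product end of the path. The calculation gives a -11.9 kcal/mol reaction energy at B3LYP-D3(BJ)/def2-SVP in the gas phase, in electronic energy, between the minima at the two ends of the path.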